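`CC(=O)[N-:7]/[N+:6](C)=[N:1]/C(F)F.CC(=O)[C:9]#[CH:3]`

Five atoms, N1, N6, N7, C3 and C9, make up the ring at the saddle point in which the bonds of this step change: `CC(=O)[N-:7]/[N+:6](C)=[N:1]/C(F)F.CC(=O)[C:9]#[CH:3]>>CC(=O)[N:7]1[N:6](C)[N:1](C(F)F)[CH:3]=[C:9]1C(C)=O`.

The step drawn here, read from left to right, is a 1,3-dipolar cycloaddition of an azimine to an alkyne.

The azimine `CC(=O)[N-:7]/[N+:6](C)=[N:1]/C(F)F` holds an open chain of three nitrogen atoms. Its end atom N7 bears an acetyl group and a formal negative charge. The central atom N6 bears a methyl group and a formal positive charge. The other end atom, N1, bears a difluoromethyl group. As drawn, N1 is joined to N6 by a double bond and N7 is joined to N6 by a single bond. The alkyne `[CH:3]#[C:9]C(C)=O` holds the triple bond C3-C9. C3 is the terminal carbon and carries one hydrogen, and C9 carries an acetyl group.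

The reaction joins the two end atoms of the nitrogen chain to the two alkyne carbons. N1, with its difluoromethyl group, bonds to C3, the carbon with the hydrogen. N7, with its acetyl group, bonds to C9, the carbon with the second acetyl group. Two bonds form in this way, N1-C3 and N7-C9. N1-N6 drops to a single bond, and C3-C9 drops to a double bond.

New in the product `CC(=O)[C:9]1=[CH:3][N:1](C(F)F)[N:6](C)[N:7]1C(C)=O` is a five-membered ring of three nitrogen atoms in a row and two carbon atoms. N1, N6 and N7 each carry three single bonds and no formal charge, and C3-C9 is the one double bond of the ring.

In this class two molecules meet at the saddle point; level, geometries and harmonic frequencies: B3LYP-D3(BJ)/def2-SVP, gas phase; both barriers count from the separated molecules.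

Added here is the change in zero-point energy, the energy that a molecule's vibrations keep even at absolute zero.

In electronic energy 3.2 kcal/mol, with zero-point energy 4.3 kcal/mol: this reaction's correction comes to +1.1 kcal/mol.

338 reactions of the class are counted: their median correction is +1.0 kcal/mol, and four of five run from +0.7 kcal/mol to +1.3 kcal/mol.

What to try on a further reaction of the class: add 1.0 kcal/mol, allow a margin of 0.3 kcal/mol; at least four cases in five stayed inside that.

For this reaction the sum is 4.2 kcal/mol, the computed barrier 4.3 kcal/mol: a gap of 0.1 kcal/mol, inside the margin.

How often such an estimate holds was counted on some computed cases of the class; for further cases it may hold less often.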